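Start with the groups on and next to the reacting atoms, in the reaction as drawn: `O=C1CC[N+:2](=[CH2:3])[N-:8]1.C[C:6]#[C:9]c1ccc(Cl)cc1>>C[C:6]1=[C:9](c2ccc(Cl)cc2)[CH2:3][N:2]2CCC(=O)[N:8]21`. The step drawn here, read from left to right, is a 1,3-dipolar cycloaddition of an azomethine imine to an alkyne.

What do you see in the left-hand molecule, `O=C1CC[N+:2](=[CH2:3])[N-:8]1`? A five-membered ring of two nitrogens and three carbons, with N2 and N8 bonded to each other. N8 carries the formal negative charge, and its other ring neighbour is a carbonyl carbon. N2 carries the formal positive charge and a double bond out of the ring to C3, a methylene carbon. The other ring neighbour of N2 is a methylene group, and a second methylene group links that one to the carbonyl carbon.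

And the alkyne, `C[C:6]#[C:9]c1ccc(Cl)cc1`? C6 and C9 are the two ends of the triple bond. C6 bears a methyl group, and C9 bears a para-chlorophenyl ring. Which end goes to which atom? The drawing tells you: the bond C3-C9 forms, and the bond N8-C6 forms. C3-N2 drops to a single bond, and C9-C6 changes from a triple bond to a double bond.

What is new in the product, `C[C:6]1=[C:9](c2ccc(Cl)cc2)[CH2:3][N:2]2CCC(=O)[N:8]12`? A new five-membered ring of N2, C3, C9, C6 and N8, fused to the original ring along the bond between the two nitrogens. C6 now holds its methyl group and N8, C9 holds its para-chlorophenyl ring and C3, and these two carbons share the double bond. C3 is a ring methylene group between C9 and N2, and N2 and N8 carry no formal charge.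

Harmonic frequencies, geometries and energies all come from B3LYP-D3(BJ)/def2-SVP; ideal gases, 1 atm each, 298.15 K; both barriers are heights above the separated molecules; throughout this class two molecules meet at the saddle point. From electronic to Gibbs free energy a barrier adds three changes: zero-point energy, thermal enthalpy, and entropy times minus the temperature. On this step a correction of +14.9 kcal/mol links the electronic barrier, 6.3 kcal/mol, to the barrier in free energy, 21.2 kcal/mol. Taken alone the entropy term amounts to +14.2 kcal/mol; joining two freely moving molecules into one unit at the saddle point trades translation and rotation for vibration. 392 steps of the class are counted: their median correction is +13.9 kcal/mol, and four of five run from +12.7 kcal/mol to +15.4 kcal/mol; this step's correction lies inside that range. To estimate a further step of this class, add 13.9 kcal/mol to its electronic barrier and expect to be within 1.5 kcal/mol, as for at least four in five counted steps. Tried on this step: 6.3 kcal/mol and 13.9 kcal/mol add up to 20.2 kcal/mol; the calculation gives 21.2 kcal/mol: 1.0 kcal/mol off, inside the margin.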